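`c1ccc([C:2]#[N+:6][CH2-:8])cc1.c1cc([C:9]#[CH:3])co1>>c1ccc([C:2]2=[N:6][CH2:8][CH:3]=[C:9]2c2ccoc2)cc1`

`[CH:2]#[N+:6][CH2-:8].c1cc([C:9]#[CH:3])co1>>c1cc([C:9]2=[CH:3][CH2:8][N:6]=[CH:2]2)co1`

Each of the two reactions drawn here, read from left to right, is a 1,3-dipolar cycloaddition of a nitrile ylide to an alkyne.

A single group separates the two: C2 of the nitrile ylide carries a phenyl group in the phenyl member and a hydrogen atom in the hydrogen member. In each ylide, C2 is joined by a triple bond to N6, which bears a positive formal charge, and N6 is joined by a single bond to C8, a methylene carbon with a negative formal charge. The chain of C2, N6 and C8 is the three-atom component of the cycloaddition, with C2 and C8 as its ends. The partner is the same molecule in both members: a furan ring carrying a terminal alkyne, in which C9 is bonded to a ring carbon one position removed from the ring oxygen and C3 bears the terminal hydrogen. Two bonds form, C2-C9 and C8-C3, each joining an end of the ylide to an alkyne carbon. No bond breaks as drawn. C9-C3, a triple bond in the alkyne, is a double bond in the product. The varied group stands directly on C2, an atom that gains a bond. Each product is neutral and holds a five-membered ring of four carbons and one nitrogen, with a carbon-nitrogen double bond, a carbon-carbon double bond and a methylene group. The furan ring stands on C9, next to C2.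

The barriers are given at B3LYP-D3(BJ)/def2-SVP, in the gas phase, all of them; both kinds of energy rest on the geometries computed at B3LYP-D3(BJ)/def2-SVP, and the harmonic frequencies are computed there too; both members' barriers are counted from the separated molecules; no lower barrier is named where the two lie within 1.0 kcal/mol; for the free energies every molecule counts as an ideal gas at 1 atm and 298.15 K; from two separated molecules a barrier in free energy also counts the free motion that is lost when the two move as one at the saddle point, which the electronic energy leaves out.

In electronic energy the barrier is 4.6 kcal/mol for the phenyl member and 7.4 kcal/mol for the hydrogen member; the phenyl member's is the lower by 2.8 kcal/mol.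

The phenyl member comes to a barrier of 17.3 kcal/mol in free energy, the hydrogen member to one of 19.4 kcal/mol: the two lie 2.1 kcal/mol apart, and the phenyl member has the lower barrier.

The phenyl member's barrier moves by +12.7 kcal/mol from electronic energy to free energy, the hydrogen member's by +12.0 kcal/mol; the hydrogen member's barrier less the phenyl member's makes a gap of +2.8 kcal/mol before the change and of +2.1 kcal/mol after, a move of 0.7 kcal/mol.

With 164 pairs of 191 reactions of this class counted, 12.4 kcal/mol is the median size of a barrier's move and 0.5 kcal/mol that of a gap's; eight of ten gaps move by 1.1 kcal/mol or less; of the 113 pairs whose gap is called in electronic energy, the order in free energy is the same in 100, the reverse in 1 and too close to call in 12; this pair is one of those counted.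

With a further pair of the class in view, take the gap in electronic energy as the estimate of the gap in free energy, usually to within 1.1 kcal/mol; against a gap's 0.5 kcal/mol, a barrier's own median move is 12.4 kcal/mol: twice as much or more; none of these numbers says how accurate the harmonic treatment is.

The gap of this pair moves by 0.7 kcal/mol, which lies within the 1.1 kcal/mol that covers eight cases of ten; the order of the two holds, with the phenyl member the lower in electronic energy as in free energy.

How often such an estimate holds was counted on some computed cases of the class; for further cases it may hold less often.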